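`COC[C@H]1C[C@H:3]2[CH:9]=[CH:7][C@@H:1]1[C:5](=O)[O:4]2`

What exactly is drawn? C1 carries the carbonyl carbon C5 of a lactone bridge and is joined to C7, one end of the double bond between C7 and C9. Next to C1 stands a ring carbon with a methoxymethyl group. C3 carries the ring oxygen O4 of the same bridge. Its other neighbours are C9 and a methylene carbon, and that methylene links C3 to the carbon with the methoxymethyl group. The carbocycle of the drawn molecule has six members, and a two-atom bridge spans it.

The reaction as drawn is `COC[C@H]1C[C@H:3]2[CH:9]=[CH:7][C@@H:1]1[C:5](=O)[O:4]2>>O=[C:5]=[O:4].COC[C@H]1C[CH:3]=[CH:9][CH:7]=[CH:1]1`.

As drawn, from left to right, this step is a retro-Diels-Alder loss of carbon dioxide from the bicyclic adduct of a 2-pyrone and an alkene.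

C1-C5 breaks and C3-O4 breaks. C1-C7 rises to a double bond, and so does C9-C3. C7-C9 drops to a single bond. O4-C5 rises to a double bond.

What could one say from the structures alone? The forecaster pictured a single transition state with both bonds stretched, so the path would run in one stage. The forecaster judged C3-O4 to be the weaker and more polar bond. It reasoned that developing allylic character at C3 and the lone pairs on O4 would ease its stretching. C1-C5 was thought to resist stretching more, so C3-O4 should change ahead of it. The forecaster reasoned that both bonds would need considerable stretching to reach the top, and it argued that the diene would offer a small driving force. The forecaster assumed a reaction close to thermoneutral, so the transition state should lie near the middle of the path.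

Unless the sentence names something else, read every energy as electronic energy at B3LYP-D3(BJ)/def2-SVP in the gas phase and every barrier as measured from the minimum at the reactant end of the path. By bond order is meant the Wiberg bond order in the IAO basis.

Where do C1-C5 and C3-O4 stand near the start of the stretch? Once 3% of the stretch of the path in which the bonds change lies behind, the electronic energy at B3LYP-D3(BJ)/def2-SVP in the gas phase has come to 7.6 kcal/mol above the minimum at the reactant end of the path; C1-C5 measures 1.53 Å (bond order 0.92), C3-O4 measures 1.64 Å (0.80).

Where on the stretch does the saddle point lie? The transition state is reached at 51% of the stretch of the path in which the bonds change.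

What has become of C1-C5 and C3-O4 at that place? Once 51% of the stretch of the path in which the bonds change lies behind, the electronic energy at B3LYP-D3(BJ)/def2-SVP in the gas phase has come to 30.8 kcal/mol above the minimum at the reactant end of the path; C1-C5 measures 1.78 Å (bond order 0.60), C3-O4 measures 2.20 Å (0.26).

By the bond orders of these two bonds, where does that saddle point stand? The blind forecast that the transition state would be central holds: the two breaking bonds have made 53% of their change in bond order at the transition state, on average: by that measure (under 40% early, over 60% late) it is central; where it lies on the way, in per cent of the stretch, is another measure.

How high is that saddle point? The calculation gives a 37.7 kcal/mol barrier at ωB97M-V/def2-TZVP//B3LYP-D3(BJ)/def2-SVP in the gas phase, in electronic energy, above the minimum at the reactant end of the path. Beside it stands a 30.8 kcal/mol barrier at B3LYP-D3(BJ)/def2-SVP in the gas phase, in electronic energy, above the minimum at the reactant end of the path. The blind forecast of 32.0 kcal/mol for the barrier in electronic energy above the minimum at the reactant end of the path at B3LYP-D3(BJ)/def2-SVP in the gas phase was 1.2 kcal/mol too high, which counts as a hit.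

At 51% of the stretch of the path in which the bonds change, the path is not yet at its end: the energy there lies 39.2 kcal/mol above the minimum at the product end of the path. The calculation finds a -8.4 kcal/mol reaction energy at B3LYP-D3(BJ)/def2-SVP in the gas phase, in electronic energy, between the minima at the two ends of the path.

Do C3-O4 and C1-C5 change together, or one after the other? The blind forecast that C3-O4 would change before C1-C5 along the path holds: along the path C3-O4 changes before C1-C5.

At what point of the stretch is each of them half changed? C3-O4 is half changed at 38% of the stretch of the path in which the bonds change, and C1-C5 is half changed at 60% of that stretch.

How many stages does the path really have? The blind forecast that the path would run in one stage holds: the path runs in one stage.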